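Two groups frame the reacting atoms in `O=[S@@:6](c1ccc(F)cc1)[O:1][CH2:3][CH:4]=[CH2:8]>>O=[S@:6](c1ccc(F)cc1)([CH2:8][CH:4]=[CH2:3])=[O:1]`: on the sulfur S6 sits a fluorophenyl ring, and on O1 sits an allyl chain. As drawn, from left to right, this step is a [2,3] rearrangement of an allyl sulfinate to an allyl sulfone. In the sulfinate, S6 also carries a second oxygen, drawn double, and O1 is the singly bonded link between S6 and the chain. The fluorine stands on the ring position opposite S6. C3 is the methylene carbon on O1, C4 is the middle carbon with one hydrogen, and C8 is the methylene end of the double bond. In the sulfone, S6 holds the fluorophenyl ring, two doubly bonded oxygens and C8, and C3 is the methylene end of the chain. The new bond C8-S6 forms between the sulfur and the end carbon of the chain. C3-O1 breaks. O1-S6 rises to a double bond. C4-C3 rises to a double bond, and C8-C4 drops to a single bond. At the saddle point the reacting atoms S6, O1, C3, C4 and C8 form a ring of five atoms. Every structure stays as optimised in the gas phase; a solvent model changes the energy alone; the barriers told here are electronic energies, all at B3LYP-D3(BJ)/def2-SVP; each barrier stands above the reactant at its lowest located minimum. For this step the calculation gives a barrier of 36.3 kcal/mol in the gas phase and of 34.8 kcal/mol in a conductor-like polarizable continuum model of toluene: the change of medium shifts the barrier by -1.5 kcal/mol. With 96 steps of this class counted, the median of the shifts is -1.7 kcal/mol, and -2.4 kcal/mol to -1.4 kcal/mol is the span of eight in ten; this step, itself counted, lies within that span. If a further step of this class is in question, the class's rule gives that step's barrier in the conductor-like model of toluene as the one in the gas phase less 1.7 kcal/mol; the margin that goes with the estimate is 0.7 kcal/mol (so far does the span reach from its median); no error of a continuum model is in that margin, only the spread of the shift. On the present step 36.3 kcal/mol less 1.7 kcal/mol comes out at 34.6 kcal/mol, and the calculation in the conductor-like model of toluene has 34.8 kcal/mol; the gap, 0.2 kcal/mol, lies inside the margin; the barrier in the gas phase, left as it is, lies 1.5 kcal/mol from the value computed in the conductor-like model of toluene.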